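`O=[N+]([O-])c1cccc([C@H:1]2[CH:8]=[CH:7][CH2:4][S@:5](=O)[O:9]2)c1`

Six atoms make up the ring in which the bonds change: C1, C8, C7, C4, S5 and O9. C1 carries the nitrophenyl group and one hydrogen. Its neighbour C8 is joined by the drawn double bond to C7, and C4 is a methylene carbon between C7 and the sulfur atom S5. S5 carries one further oxygen outside the ring, and O9 links S5 back to C1. The reaction is drawn as `O=[N+]([O-])c1cccc([C@H:1]2[CH:8]=[CH:7][CH2:4][S@:5](=O)[O:9]2)c1>>O=[N+]([O-])c1cccc(/[CH:1]=[CH:8]\[CH:7]=[CH2:4])c1.O=[S:5]=[O:9]`.

As drawn, from left to right, this step is a retro-hetero-Diels-Alder loss of sulfur dioxide from a sultine to a diene.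

Two bonds break, C4-S5 and C1-O9. C4-C7 rises to a double bond, C8-C1 rises to a double bond and O9-S5 rises to a double bond, while C7-C8 drops to a single bond. At the transition state the reacting atoms form a ring of six atoms, endo in shape.

How high is the barrier of this step? Energies need a convention, and here the level is ωB97M-V/def2-TZVP//B3LYP-D3(BJ)/def2-SVP in the gas phase and the energies are given in electronic energy, unless something else is named; a barrier is counted from the reactant at its lowest located minimum. On that count the step faces a barrier of 26.3 kcal/mol in electronic energy above the reactant at its lowest located minimum at ωB97M-V/def2-TZVP//B3LYP-D3(BJ)/def2-SVP in the gas phase.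

From where else can the count begin? The path itself runs down on the reactant side into a minimum of its own, and that minimum is a second starting point. Counted from there, the same saddle point stands at a barrier of 26.4 kcal/mol in electronic energy above the minimum at the reactant end of the path at ωB97M-V/def2-TZVP//B3LYP-D3(BJ)/def2-SVP in the gas phase.

What becomes of the number when the structures stay and the method of calculating the energy changes? Keeping the structures of the saddle point and of the minima on both sides as B3LYP-D3(BJ)/def2-SVP gave them, the barrier in electronic energy above the reactant at its lowest located minimum in the gas phase is 20.5 kcal/mol at B3LYP-D3(BJ)/def2-SVP, 21.1 kcal/mol at B3LYP/6-31G(d), 28.3 kcal/mol at M06-2X/6-311+G(d,p), 21.9 kcal/mol at PBE0-D3(BJ)/def2-TZVP and 26.3 kcal/mol at ωB97M-V/def2-TZVP.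

How does each of these compare with the level that produced the geometries? Going from B3LYP-D3(BJ)/def2-SVP to B3LYP/6-31G(d)//B3LYP-D3(BJ)/def2-SVP, in electronic energy in the gas phase, moves the barrier, counted from the reactant at its lowest located minimum, by 0.6 kcal/mol, which counts as about the same. Then, going from B3LYP-D3(BJ)/def2-SVP to M06-2X/6-311+G(d,p)//B3LYP-D3(BJ)/def2-SVP, in electronic energy in the gas phase, raises the barrier, counted from the reactant at its lowest located minimum, by 7.8 kcal/mol. And going from B3LYP-D3(BJ)/def2-SVP to PBE0-D3(BJ)/def2-TZVP//B3LYP-D3(BJ)/def2-SVP, in electronic energy in the gas phase, raises the barrier, counted from the reactant at its lowest located minimum, by 1.3 kcal/mol.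

Where does the step lead? Loss of the sulfur dioxide leaves the open diene, and the two ends of the path can now be compared. The geometry's own level gives a reaction energy of 7.8 kcal/mol in electronic energy between the minima at the two ends of the path at B3LYP-D3(BJ)/def2-SVP in the gas phase. The step ends with a reaction energy of 6.4 kcal/mol in electronic energy between the minima at the two ends of the path at ωB97M-V/def2-TZVP//B3LYP-D3(BJ)/def2-SVP in the gas phase.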